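Which bonds have to be made and broken in `CO[C:7](=[O:6])[N-:3][N+:2]#[C:8]C[Si](C)(C)C>>CO[c:7]1[o:6][c:8](C[Si](C)(C)C)[n:2][n:3]1`, and what does the drawing put at the reacting atoms?

The step drawn here, read from left to right, is a ring closure of an N-acyl nitrile imine to a 1,3,4-oxadiazole. The ring closes through the carbonyl oxygen of the alkoxycarbonyl group on nitrogen, not through that group's alkoxy oxygen.

C8-O6 is the one new bond on the product side. No bond is gone outright from the drawing. Written with localised bonds, the ring shows three further changes of drawn bond order. C7-O6 drops to a single bond from the double bond of the carbonyl group. N3-C7 rises to a double bond from a single bond. C8-N2, drawn triple in the reactant, stands as a double bond in the product.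

The reactant is an open chain, neutral overall, with a formal negative charge on N3 and a formal positive charge on N2. N3 is bonded to N2 and to C7. C7 carries O6 and a methoxy group, and the two together with C7 are the methoxycarbonyl group on N3. C8 bears a trimethylsilylmethyl group, a methylene carbon joined to a silicon with three methyl groups.

The product is a neutral five-membered ring with no formal charges. Round the ring the atoms run O6, C7, N3, N2, C8.

The energies are electronic, in the gas phase; by reaction energy is meant the difference between the reactant and the product, each at its lowest located minimum; both levels are run on one set of geometries, from B3LYP-D3(BJ)/def2-SVP. This step's reaction energy is -16.3 kcal/mol at B3LYP/def2-SVP and -16.2 kcal/mol at B3LYP-D3(BJ)/def2-SVP, a shift of +0.1 kcal/mol. In this class, with 134 steps counted, the same change of level shifts the reaction energy by -0.9 kcal/mol in the median, by -1.0 kcal/mol to -0.5 kcal/mol in eight of ten; this step, one of those counted, lies over that span. For a further step in this class, take 0.9 kcal/mol off the value at B3LYP/def2-SVP, and the result estimates that step's reaction energy at B3LYP-D3(BJ)/def2-SVP; 0.4 kcal/mol is the margin, as far as that span reaches from the median; the margin is on the shift between the two levels alone, not on how accurate either level is. For this step the rule yields -16.3 kcal/mol less 0.9 kcal/mol, that is -17.2 kcal/mol, where B3LYP-D3(BJ)/def2-SVP gives -16.2 kcal/mol; the two values lie 1.0 kcal/mol apart, outside the margin. This step's reaction energy is better taken from ωB97M-V/def2-TZVP, which on the same geometries gives -25.2 kcal/mol.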